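In `C[NH:9][C:3](=[O:7])/[C:1](N)=[N:8]\O>>C[NH:9][N:8](O)[C:1](N)=[C:3]=[O:7]`, N9-N8 has to be made and N9-C3 has to be broken. This step is classed by the bonds that change in it: a nitrogen-nitrogen bond forms, a carbon-nitrogen bond breaks, a carbon-carbon single bond becomes a double bond and a carbon-nitrogen double bond becomes a single bond; the other members are steps that start from one molecule, taken from a public data set and computed anew, that share this pattern. For the class it counts which bonds change and which of them share an atom, nothing else in the molecule; no member has more than 9 non-hydrogen atoms.

What is the reactant? It is one open-chain molecule built on two bonded carbons, C3 and C1. C3 is the carbon of an amide: it carries O7 by a double bond and N9 by a single bond, and N9 bears a methyl group and a hydrogen. C1 carries an amino group and belongs to an oxime unit, joined by a double bond to N8, which bears a hydroxy group.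

Which bonds change? N9-C3 breaks and N9-N8 forms, which hands the methylamino group from C3 to N8. C3-C1 rises to a double bond, and C1-N8 drops to a single bond.

What is new in the product? It is a ketene, with C3 doubly bonded to both C1 and O7. N8 now bears three single bonds, to C1, N9 and the hydroxy group.

What shape do the reacting atoms take at the saddle point? There, N9, C3, C1 and N8 form a ring of four atoms, and O7 lies outside it.

Barriers from the minimum at the reactant end of the path, in electronic energy, in the gas phase, on geometries optimised at B3LYP-D3(BJ)/def2-SVP. 85.9 kcal/mol at B3LYP-D3(BJ)/def2-SVP, 88.1 kcal/mol at ωB97M-V/def2-TZVP: this step's barrier moves by +2.2 kcal/mol between the two. The class's own record, 67 steps computed alike: a median move of +2.0 kcal/mol, eight of ten from -0.9 kcal/mol to +4.8 kcal/mol: this step lies inside that span. The class moves by +2.0 kcal/mol in the median, by less than its allowance; on a single step the median may help or not; for a next step of this class computed alike, add the class's median to its barrier at B3LYP-D3(BJ)/def2-SVP and allow 2.9 kcal/mol either way for the barrier at ωB97M-V/def2-TZVP: of the steps counted, eight of ten or more bear that out. Left as it stands, this step's 85.9 kcal/mol at B3LYP-D3(BJ)/def2-SVP lies 2.2 kcal/mol from its barrier at ωB97M-V/def2-TZVP; once the median is added the distance is 0.2 kcal/mol (the sum: 87.9 kcal/mol): within the allowance. This step is one of the 67 steps counted.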